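`F[C:7]([CH:8]=[CH2:3])=[CH2:9].COC(=O)[C:5](CO)=[CH2:1]`

Six reacting atoms make up the ring in which the bonds change at the saddle point: C3, C8, C7 and C9 from one molecule, C5 and C1 from the other. The step as drawn is `F[C:7]([CH:8]=[CH2:3])=[CH2:9].COC(=O)[C:5](CO)=[CH2:1]>>COC(=O)[C@@:5]1(CO)[CH2:3][CH:8]=[C:7](F)[CH2:9][CH2:1]1`. The step drawn here, read from left to right, is a Diels-Alder reaction. The diene is a chain of four carbons, with double bonds C3-C8 and C7-C9 joined through the single bond C8-C7. C3 and C9 are its methylene ends, C8 bears one hydrogen, and C7 bears the fluorine. The dienophile has one carbon-carbon double bond, C5-C1: C1 is a methylene end, and C5 bears a methoxycarbonyl group and a hydroxymethyl group. Two bonds form, C3-C5 and C9-C1. C3-C8, C7-C9 and C5-C1 each drop to a single bond, and C8-C7 rises to a double bond. The product has a new six-membered carbon ring with its one double bond at C8-C7, and C5 is now a stereocentre bearing four carbons: the ester carbon, the hydroxymethyl carbon, C3 and C1. The saddle point here is endo, with the ester carbonyl group s-cis to the C5-C1 double bond. B3LYP-D3(BJ)/def2-SVP, gas phase, for energies, geometries and harmonic frequencies alike; in this class two molecules meet at the saddle point, and both barriers count from the separated molecules. Zero-point energy is what a molecule's vibrations keep at absolute zero; a barrier takes in its change from starting point to saddle point. This step's barrier goes from 10.2 kcal/mol in electronic energy to 11.6 kcal/mol with zero-point energy: by +1.4 kcal/mol. Counted over 3,922 of the class's steps, the correction has a median of +1.7 kcal/mol; the middle four fifths reach from +1.3 kcal/mol to +2.1 kcal/mol; the step told here lies inside that range. With 1.7 kcal/mol added, the electronic barrier met the barrier with zero-point energy within 0.4 kcal/mol in at least four of five counted steps; the same serves for a further step of the class. Here: 11.9 kcal/mol by the sum, 11.6 kcal/mol by the calculation: 0.3 kcal/mol apart, inside the margin.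

How often such an estimate holds was counted on some computed cases of the class; for further cases it may hold less often.

B3LYP-D3(BJ)/def2-SVP puts this step's electronic barrier too low: on the same geometries ωB97M-V/def2-TZVP gives 19.0 kcal/mol.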